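Look at the groups around the reacting atoms in `C[S:1]C.Fc1cc(F)cc([C:4](=[O:7])[O:6][OH:9])c1>>C[S:1](C)=[O:9].Fc1cc(F)cc([C:4]([OH:7])=[O:6])c1`. S1 carries two methyl groups. On the other side, O9 carries H9 and is joined to O6, and O6 is joined to C4. C4 has a double bond to O7 and also bears a benzene ring with two fluorine atoms. Reading across the arrow, S1-O9 forms and O9-O6 breaks, so O9 ends up on sulfur. H9 changes oxygen: O9-H9 breaks and H9-O7 forms. C4-O7 drops to a single bond, and O6-C4 rises to a double bond.

As drawn, from left to right, this step is an oxidation of a sulfide or thiophene at sulfur by a peracid.

How high is the climb to the saddle point? Does it have one figure or several? From which starting point is it counted?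

For a first figure, energies are given in electronic energy at ωB97M-V/def2-TZVP//B3LYP-D3(BJ)/def2-SVP in the gas phase, unless something else is named, and a barrier is counted from the separated molecules. On that count the step carries a 12.0 kcal/mol barrier in electronic energy above the separated molecules at ωB97M-V/def2-TZVP//B3LYP-D3(BJ)/def2-SVP in the gas phase.

Now go through the kinds of energy in turn. Zero-point energy comes first, and with it the step has an 11.8 kcal/mol barrier in electronic energy with zero-point energy above the separated molecules at ωB97M-V/def2-TZVP//B3LYP-D3(BJ)/def2-SVP in the gas phase. Enthalpy is next, with an 11.9 kcal/mol barrier in enthalpy above the separated molecules at ωB97M-V/def2-TZVP//B3LYP-D3(BJ)/def2-SVP in the gas phase. The move to free energy brings a 21.9 kcal/mol barrier in free energy (harmonic, 1 atm) above the separated molecules at ωB97M-V/def2-TZVP//B3LYP-D3(BJ)/def2-SVP in the gas phase.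

Soft vibrations need a separate word. The treatment of low modes after Grimme places the entropy of each vibration between that of a harmonic oscillator and that of a free rotor, closer to the rotor the softer the vibration is, while zero-point energy and enthalpy stay harmonic. With that treatment the calculation arrives at a 23.7 kcal/mol barrier in free energy (low modes after Grimme, 1 atm) above the separated molecules at ωB97M-V/def2-TZVP//B3LYP-D3(BJ)/def2-SVP in the gas phase.

The standard state is the remaining choice. The harmonic route then gives a 20.1 kcal/mol barrier in free energy (harmonic, 1 M) above the separated molecules at ωB97M-V/def2-TZVP//B3LYP-D3(BJ)/def2-SVP in the gas phase, and the route with Grimme's low modes gives a 21.8 kcal/mol barrier in free energy (low modes after Grimme, 1 M) above the separated molecules at ωB97M-V/def2-TZVP//B3LYP-D3(BJ)/def2-SVP in the gas phase.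

The count can also begin elsewhere, and then the step has a 17.5 kcal/mol barrier in electronic energy above the complex of the two partners at ωB97M-V/def2-TZVP//B3LYP-D3(BJ)/def2-SVP in the gas phase. The complex also serves as the zero for free energy, where the step has a 17.1 kcal/mol barrier in free energy (low modes after Grimme, 1 M) above the complex of the two partners at ωB97M-V/def2-TZVP//B3LYP-D3(BJ)/def2-SVP in the gas phase.

How far apart do the two starting points lie at the level used for the geometry? Counted from the complex of the two partners the barrier in electronic energy at B3LYP-D3(BJ)/def2-SVP in the gas phase is 9.3 kcal/mol higher than counted from the separated molecules. The depth of the complex is no sharp number here: in a double-zeta basis close partners borrow each other's basis functions, and that lowers both the complex and the transition state by a few kcal/mol against the separated molecules.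

Where does the step lead? The step has a reaction energy in electronic energy between the minima at the two ends of the path at B3LYP-D3(BJ)/def2-SVP in the gas phase that comes to -46.3 kcal/mol. The path has a reaction energy in electronic energy between the minima at the two ends of the path at ωB97M-V/def2-TZVP//B3LYP-D3(BJ)/def2-SVP in the gas phase that comes to -57.0 kcal/mol.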